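`O=[S:5]1(=O)[CH2:3][CH:4]=[C:7](C2CC2)[CH2:1]1`

I start with the bonds. C3-S5 breaks and C1-S5 breaks. C3-C4 rises to a double bond. C7-C1 rises to a double bond. C4-C7 drops to a single bond. Now the drawing. The reactant `O=[S:5]1(=O)[CH2:3][CH:4]=[C:7](C2CC2)[CH2:1]1` is a five-membered ring with sulfur in it, and that sulfur carries two oxygen atoms. Going round the ring I meet S5, C3, C4, C7 and C1. C7 carries the cyclopropyl ring. The ring opens and gives `O=S=O` and the diene `C=CC(=C)C1CC1`.

Two things are open for me. How high is the saddle point of this step? And which number do I mean when I say the barrier? I will take them in order, and I need a convention for that. The level is ωB97M-V/def2-TZVP//B3LYP-D3(BJ)/def2-SVP in the gas phase and the energies are given in electronic energy, unless something else is named; a barrier is counted from the reactant at its lowest located minimum.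

I fix my reference now. The calculation finds a barrier in electronic energy above the reactant at its lowest located minimum at ωB97M-V/def2-TZVP//B3LYP-D3(BJ)/def2-SVP in the gas phase that comes to 34.4 kcal/mol. That is the bare number, and I build on it one term at a time.

Zero-point energy comes in next. With it I write down a barrier in electronic energy with zero-point energy above the reactant at its lowest located minimum at ωB97M-V/def2-TZVP//B3LYP-D3(BJ)/def2-SVP in the gas phase that comes to 32.6 kcal/mol. Now thermal terms. The enthalpy entry is a barrier in enthalpy above the reactant at its lowest located minimum at ωB97M-V/def2-TZVP//B3LYP-D3(BJ)/def2-SVP in the gas phase that comes to 32.9 kcal/mol. Stated as a shift, going from electronic energy to enthalpy at B3LYP-D3(BJ)/def2-SVP in the gas phase lowers the barrier, counted from the reactant at its lowest located minimum, by 1.5 kcal/mol.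

Free energy is the next kind, and I pin down what I mean by it. The free energy of activation is the difference in free energy between the saddle point and the starting point of the count, and it is the quantity that enters a rate expression. The harmonic treatment gives a barrier in free energy (harmonic, 1 atm) above the reactant at its lowest located minimum at ωB97M-V/def2-TZVP//B3LYP-D3(BJ)/def2-SVP in the gas phase that comes to 32.2 kcal/mol. As a shift, going from electronic energy to free energy (harmonic, 1 atm) at B3LYP-D3(BJ)/def2-SVP in the gas phase lowers the barrier, counted from the reactant at its lowest located minimum, by 2.2 kcal/mol.

What about the low modes? I switch their treatment and note a barrier in free energy (low modes after Grimme, 1 atm) above the reactant at its lowest located minimum at ωB97M-V/def2-TZVP//B3LYP-D3(BJ)/def2-SVP in the gas phase that comes to 32.2 kcal/mol. One choice remains here, the standard state. I take the harmonic treatment again and have a barrier in free energy (harmonic, 1 M) above the reactant at its lowest located minimum at ωB97M-V/def2-TZVP//B3LYP-D3(BJ)/def2-SVP in the gas phase that comes to 32.2 kcal/mol. With the low modes treated after Grimme, the entry is a barrier in free energy (low modes after Grimme, 1 M) above the reactant at its lowest located minimum at ωB97M-V/def2-TZVP//B3LYP-D3(BJ)/def2-SVP in the gas phase that comes to 32.2 kcal/mol.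

The last question is where the count starts. There is one reactant here and no partner. So far I have counted from that reactant at its lowest located minimum. The minimum at the reactant end of the path is a starting point of its own. Counted from there, the calculation has a barrier in electronic energy above the minimum at the reactant end of the path at ωB97M-V/def2-TZVP//B3LYP-D3(BJ)/def2-SVP in the gas phase that comes to 34.4 kcal/mol.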